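`[CH2:9]=[N+:8]=[N-:7].C[C:2]#[C:6]c1cccc([N+](=O)[O-])c1`

Start with the ring of atoms in which the bonds change: C9, N8, N7, C6 and C2. Here is the step as drawn, so keep it in front of you: `[CH2:9]=[N+:8]=[N-:7].C[C:2]#[C:6]c1cccc([N+](=O)[O-])c1>>C[C:2]1=[C:6](c2cccc([N+](=O)[O-])c2)[N:7]=[N:8][CH2:9]1`. The step drawn here, read from left to right, is a 1,3-dipolar cycloaddition of a diazo compound to an alkyne. Partner A is `[CH2:9]=[N+:8]=[N-:7]`, which bears N7, N8 and C9, and partner B is `C[C:2]#[C:6]c1cccc([N+](=O)[O-])c1`, which bears C2 and C6.

Now read the drawing with me. C9 is the methylene end of partner A, N7 is its terminal nitrogen, and N8 stands between them. In partner B, C2 carries a methyl group and C6 carries the benzene ring with its nitro group. Two bonds have to form: C9-C2 and N7-C6. On the way to the product, C2-C6 drops to a double bond and C9-N8 drops to a single bond. So each partner offers two different ends, and you have questions to put. Does one new bond get going before the other? Which partner gives electrons to which? What does it cost to bend each partner into shape? How high is the climb, and where does the step end?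

Before you answer those, one convention. By bond order is meant the Wiberg bond order in the IAO basis, by charge the IAO charge, at B3LYP-D3(BJ)/def2-SVP.

Go to the saddle point. It shows 2.16 Å for C9-C2 and 2.48 Å for N7-C6 at the transition state. Set beside these the product, with C9-C2 measuring 1.49 Å at the product end of the path and N7-C6 measuring 1.44 Å. How far has each new bond come? C9-C2 has made 33% of its change in bond order at the transition state, and N7-C6 has made 18% of its change in bond order. As for the sequence, along the path C9-C2 changes before N7-C6. The path runs in one stage, with a synchronicity of 0.69 at the transition state. Where on the road does this point stand? On average the two forming bonds stand at 26% of their change in bond order at the transition state, and this is an early transition state. Inside the two partners, the saddle point has a C9-N8 bond order of 1.30 at the transition state, a C2-C6 bond order of 2.44 and an N8-N7 bond order of 2.34.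

Which way do the electrons move? Partner A has given up 0.14 e of charge at the transition state, and partner B has taken up 0.14 e of charge at the transition state. Look at the frontier orbitals next: the gap from the HOMO of partner B to the LUMO of partner A at B3LYP-D3(BJ)/def2-SVP, 5.4 eV, is larger than the gap from the HOMO of partner A to the LUMO of partner B at B3LYP-D3(BJ)/def2-SVP, 3.6 eV.

Now for the climb. The level is PBE0-D3(BJ)/def2-SVP//B3LYP-D3(BJ)/def2-SVP in the gas phase, the energies are given in electronic energy and a barrier is counted from the complex of the two partners, unless something else is named. The calculation gives a 17.7 kcal/mol barrier in electronic energy above the complex of the two partners at PBE0-D3(BJ)/def2-SVP//B3LYP-D3(BJ)/def2-SVP in the gas phase. And the price of bending? The electronic distortion energy of partner A at B3LYP-D3(BJ)/def2-SVP in the gas phase, 15.3 kcal/mol, is larger than that of partner B, 11.1 kcal/mol. What pays part of that price? The 15.3 kcal/mol of electronic energy to distort partner A, the 11.1 kcal/mol of electronic energy to distort partner B and the electronic interaction energy of -11.9 kcal/mol between them add up to the barrier of 14.5 kcal/mol in electronic energy above the separated molecules at B3LYP-D3(BJ)/def2-SVP in the gas phase. Where does the step end? It closes with a -57.2 kcal/mol reaction energy in electronic energy between the minima at the two ends of the path at PBE0-D3(BJ)/def2-SVP//B3LYP-D3(BJ)/def2-SVP in the gas phase.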